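`[BH3-:8][NH3+:6].C[C:7](C)=[N:4]c1ccco1`

Two methyl groups sit on C7 of the imine `C[C:7](C)=[N:4]c1ccco1`, and a furan ring sits on N4, joined through the ring carbon next to the ring oxygen. C7 and N4 share a double bond. In the amine borane `[BH3-:8][NH3+:6]`, B8 and N6 are joined. B8 bears three hydrogens, H8 among them, and a formal negative charge; N6 bears three hydrogens, H6 among them, and a formal positive charge. The reaction as drawn is `[BH3-:8][NH3+:6].C[C:7](C)=[N:4]c1ccco1>>[BH2:8][NH2:6].C[CH:7](C)[NH:4]c1ccco1`.

As drawn, from left to right, this step is a transfer of two hydrogens from an amine borane to an imine.

Which bonds change, and between which atoms? H6-N6 breaks and H6-N4 forms. B8-H8 breaks and H8-C7 forms. C7-N4 drops to a single bond.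

What is new in the products? In `C[CH:7](C)[NH:4]c1ccco1`, C7 now bears the former H8 beside its two methyl groups, and N4 bears the former H6 beside the furan ring. In `[BH2:8][NH2:6]`, B8 and N6 each bear two hydrogens, and neither atom carries a formal charge.

Measured from the separated molecules, the two barriers share one level, B3LYP-D3(BJ)/def2-SVP in the gas phase, which also gave geometries and harmonic frequencies; in this class two molecules meet at the saddle point.

The energy that vibrations keep at absolute zero, the zero-point energy, differs between starting point and saddle point: that difference is added to the electronic barrier.

This step's barrier: 5.3 kcal/mol in electronic energy, 4.1 kcal/mol with zero-point energy; the correction is -1.2 kcal/mol.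

78 of this class's steps give a median correction of -1.3 kcal/mol; their middle four fifths span -1.9 kcal/mol to -0.8 kcal/mol; the step told here lies inside that range.

An estimate for a further step of the class: its electronic barrier with 1.3 kcal/mol taken off, give or take 0.6 kcal/mol; at least four counted steps in five bear that out.

For this step the median correction gives 4.0 kcal/mol, the computed barrier 4.1 kcal/mol: a gap of 0.1 kcal/mol, inside the margin.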